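Two bonds have to form in `C/[N+:2]([CH2-:7])=[CH:4]/c1ccc(F)cc1.CS[C:3]#[CH:8]>>CS[C:3]1=[CH:8][C@@H:4](c2ccc(F)cc2)[N:2](C)[CH2:7]1`: C4-C8 and C7-C3. Each joins a carbon atom of one partner to a carbon atom of the other. In `[CH2-:7]/[N+:2](C)=[CH:4]\c1ccc(F)cc1`, N2 carries a methyl group and the formal positive charge; it is joined by a double bond to C4, which bears a hydrogen and the fluorophenyl ring, and by a single bond to C7, the methylene end with the formal negative charge. In `[CH:8]#[C:3]SC`, C3 bears the methylthio group, C8 bears a hydrogen, and a triple bond links the two. The step drawn here, read from left to right, is a 1,3-dipolar cycloaddition of an azomethine ylide to an alkyne. In the drawn product `CS[C:3]1=[CH:8][C@@H:4](c2ccc(F)cc2)[N:2](C)[CH2:7]1`, N2, C4, C8, C3 and C7 make a ring of five atoms, with the methylthio group still on C3, the fluorophenyl ring still on C4 and the methyl group still on N2. C4-N2 drops to a single bond, C8-C3 remains as a double bond inside the ring, and the formal charges on N2 and C7 are absent. The drawing leaves open how high the path climbs and in what order the new bonds change.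

Read every energy as electronic energy at B3LYP-D3(BJ)/def2-SVP in the gas phase unless the sentence names something else, and every barrier as measured from the complex of the two partners. The bond orders are of Wiberg's kind, in the IAO basis and the charges are IAO charges. On the way up from the reactant end, the atom pairs to look at are C4 with C8 and C7 with C3. In the calculation, once 25% of the stretch of the path in which the bonds change lies behind, the electronic energy at B3LYP-D3(BJ)/def2-SVP in the gas phase has come to 3.8 kcal/mol above the complex of the two partners; C4-C8 measures 2.46 Å (bond order 0.20), C7-C3 measures 2.51 Å (0.19).

Where on the path does the transition state lie? The transition state comes at 26% of the stretch of the path in which the bonds change. Early or late is judged here by the bond orders: on average the two forming bonds have come 19% of their way at the transition state (early under 40%, late over 60%), which makes it early; the place on the way, in per cent of the stretch, is a second measure. How high is the climb to it? The climb comes out as a 3.8 kcal/mol barrier above the complex of the two partners, in electronic energy at B3LYP-D3(BJ)/def2-SVP in the gas phase. Beside it stands a 4.0 kcal/mol barrier above the complex of the two partners, in electronic energy at ωB97M-V/def2-TZVP//B3LYP-D3(BJ)/def2-SVP in the gas phase. Which of the two new bonds has come further at the transition state? C4-C8 and C7-C3 are about equally far along at the transition state.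

Do C4-C8 and C7-C3 change together or one after the other? Along the path C4-C8 and C7-C3 change together. Along the path the bonds change in one stage. At what place in the stretch has each of them made half of its change? C4-C8 has made half of its change by 50% of the stretch of the path in which the bonds change, and C7-C3 has made half of its change by 51% of that stretch.

The atom pairs C4 with C8 and C7 with C3 are the ones to look at once more. Along the path, once 99% of the stretch of the path in which the bonds change lies behind, the electronic energy at B3LYP-D3(BJ)/def2-SVP in the gas phase has come to 57.2 kcal/mol below the complex of the two partners; C4-C8 measures 1.61 Å (bond order 0.94), C7-C3 measures 1.57 Å (0.96). From the point at 99% of that stretch the energy has 19.9 kcal/mol yet to fall to the minimum at the product end of the path. The calculation gives a reaction energy of -77.1 kcal/mol between the minima at the two ends of the path, in electronic energy at B3LYP-D3(BJ)/def2-SVP in the gas phase.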